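What sits at the reacting atoms? The step as drawn is `O=c1o[cH:6][cH:1][cH:9][cH:4]1.COC(=O)[C:8](Cl)=[CH2:7]>>COC(=O)[C@:8]1(Cl)[C@H:6]2OC(=O)[C@H:4]([CH:9]=[CH:1]2)[CH2:7]1`. In `O=c1[cH:4][cH:9][cH:1][cH:6]o1`, C6 is bonded to the ring oxygen and C4 to the ring carbonyl carbon, with C1 and C9 between them. In `[CH2:7]=[C:8](Cl)C(=O)OC`, C8 carries the chlorine and the ester group, while C7 is a methylene end. What must change? C4-C7 and C6-C8 form, C7-C8 drops to a single bond, and C9-C1 rises to a double bond. As drawn, from left to right, this step is a Diels-Alder reaction of a 2-pyrone with an alkene.

How high should the climb be? The forecaster reasoned that the ester group would lower the barrier through electron withdrawal. It thought the chlorine would raise the barrier slightly, and it judged the effect of the ester to be the stronger one. What about the energy of the whole step? The forecaster expected a strong release of energy from two pi bonds becoming two sigma bonds. It reasoned that the ring would give up its delocalization and that the bridged product would carry some cost, so it expected a clearly exothermic but not extreme reaction energy.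

A sceptic wants the terms fixed before any height is named: energies are given in electronic energy at ωB97M-V/def2-TZVP//B3LYP-D3(BJ)/def2-SVP in the gas phase and a barrier is counted from the separated molecules, unless something else is named. For the saddle point of this step, the calculation finds a barrier that comes to 18.2 kcal/mol above the separated molecules, in electronic energy at ωB97M-V/def2-TZVP//B3LYP-D3(BJ)/def2-SVP in the gas phase. The blind forecast of 20.0 kcal/mol for the barrier in electronic energy above the separated molecules at ωB97M-V/def2-TZVP//B3LYP-D3(BJ)/def2-SVP in the gas phase turned out 1.8 kcal/mol too high, which counts as a hit.

But is that the height to quote? What does vibration at its zero point do to it? The step then shows a barrier that comes to 19.4 kcal/mol above the separated molecules, in electronic energy with zero-point energy at ωB97M-V/def2-TZVP//B3LYP-D3(BJ)/def2-SVP in the gas phase. The enthalpy of activation is the heat content of the saddle point minus that of the separated molecules at the same temperature. For that quantity the calculation arrives at a barrier that comes to 18.9 kcal/mol above the separated molecules, in enthalpy at ωB97M-V/def2-TZVP//B3LYP-D3(BJ)/def2-SVP in the gas phase.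

What happens on the move to free energy? Treated harmonically, the step has a barrier that comes to 33.1 kcal/mol above the separated molecules, in free energy (harmonic, 1 atm) at ωB97M-V/def2-TZVP//B3LYP-D3(BJ)/def2-SVP in the gas phase. Does the handling of the low modes matter? With the treatment after Grimme, the step shows a barrier that comes to 33.6 kcal/mol above the separated molecules, in free energy (low modes after Grimme, 1 atm) at ωB97M-V/def2-TZVP//B3LYP-D3(BJ)/def2-SVP in the gas phase. And the standard state? Changing it brings a barrier that comes to 31.3 kcal/mol above the separated molecules, in free energy (harmonic, 1 M) at ωB97M-V/def2-TZVP//B3LYP-D3(BJ)/def2-SVP in the gas phase. With the low modes handled after Grimme as well, the figure is a barrier that comes to 31.7 kcal/mol above the separated molecules, in free energy (low modes after Grimme, 1 M) at ωB97M-V/def2-TZVP//B3LYP-D3(BJ)/def2-SVP in the gas phase.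

Where does the step lead? The path ends with a reaction energy of -23.4 kcal/mol between the minima at the two ends of the path, in electronic energy at ωB97M-V/def2-TZVP//B3LYP-D3(BJ)/def2-SVP in the gas phase. The same path also carries a reaction energy of -16.6 kcal/mol between the minima at the two ends of the path, in electronic energy at B3LYP-D3(BJ)/def2-SVP in the gas phase. The two sides show a reaction energy of -30.0 kcal/mol between the separate, relaxed molecules of the two sides, in electronic energy at ωB97M-V/def2-TZVP//B3LYP-D3(BJ)/def2-SVP in the gas phase. The blind forecast of -24.0 kcal/mol for the reaction energy in electronic energy between the separate, relaxed molecules of the two sides at ωB97M-V/def2-TZVP//B3LYP-D3(BJ)/def2-SVP in the gas phase turned out 6.0 kcal/mol too high.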